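On the left of `Brc1ccc(-c2cccc([C:9]3=[CH:5][C:4](=[O:8])[C:10](=[O:3])[O:1]3)c2)cc1>>Brc1ccc(-c2cccc([C:9]([CH:5]=[C:4]=[O:8])=[O:1])c2)cc1.[C-:10]#[O+:3]`, C9 carries an aryl group: a phenyl ring that bears a para-bromophenyl ring at its meta position. Next to C9 stands C5, with one hydrogen, and next to C5 stands C4, a ketone carbon with O8. O1 joins C9 to C10, a carbonyl carbon with O3, and C10 is bonded to C4.

As drawn, from left to right, this step is a loss of carbon monoxide from a furan-2,3-dione to an alpha-oxoketene.

What ring is at stake? O1, C9, C5, C4 and C10 make up a five-membered ring, and the drawn carbon-carbon double bond of that ring is C5-C9. The two carbonyl groups stand side by side in the ring, on C4 and C10. The aryl group lies outside the ring, on C9.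

Which bonds break? Two of them, both at C10: O1-C10 breaks and C10-C4 breaks. The ring opens, and C10 departs with O3 as carbon monoxide, `[C-:10]#[O+:3]`. C10-O3, drawn as a double bond in the reactant, is a triple bond in this small molecule, with a formal negative charge on C10 and a formal positive charge on O3.

What becomes of the atoms left behind? O1-C9 rises to a double bond, C5-C9 drops to a single bond, and C4-C5 rises to a double bond. The product `[O:8]=[C:4]=[CH:5][C:9](=[O:1])c1cccc(-c2ccc(Br)cc2)c1` is an open chain with two new features: a ketone at C9, which bears O1 and the aryl group, and a ketene unit in which C4 is doubly bonded to both C5 and O8.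

Geometries from B3LYP-D3(BJ)/def2-SVP; on them electronic energies in the gas phase, barriers from the reactant at its lowest located minimum. From B3LYP-D3(BJ)/def2-SVP to ωB97M-V/def2-TZVP this step's barrier goes from 28.3 kcal/mol to 28.1 kcal/mol: by -0.2 kcal/mol. Over 219 steps of the class, computed alike, that change has a median of -0.5 kcal/mol; its middle eight tenths run from -2.4 kcal/mol to +0.3 kcal/mol: this step lies inside that span. Between B3LYP-D3(BJ)/def2-SVP and ωB97M-V/def2-TZVP the class's median move is small, -0.5 kcal/mol: on a next step of this class computed alike it is the allowance that counts: 1.9 kcal/mol around the barrier at B3LYP-D3(BJ)/def2-SVP with the median added, as in eight of ten or more of these steps. Tried on this step: 27.8 kcal/mol expected, 28.1 kcal/mol found at ωB97M-V/def2-TZVP: off by 0.3 kcal/mol, inside the allowance.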